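On the diazo side, `C[CH:4]=[N+:1]=[N-:7]`, C4 carries one methyl group and one hydrogen, and it is bonded to N1, the middle nitrogen, which leads on to N7 at the end of the chain. The other partner is `Clc1cccc(C[C:2]#[CH:9])c1`. Here C9 is the end carbon of the triple bond and bears a hydrogen, while C2 bears a methylene group that links it to a benzene ring, with a chlorine meta to that link. The product drawn is `C[C@H:4]1[N:1]=[N:7][C:2](Cc2cccc(Cl)c2)=[CH:9]1`, a ring of five atoms: C4, N1, N7, C2 and C9. C4 still has its methyl group and its hydrogen, C9 its hydrogen, and C2 its methylene arm with the chlorinated ring.

Two bonds form, C4-C9 and N7-C2. C4-N1 drops to a single bond. C9-C2 is drawn triple on the left of the arrow and double on the right. N1-N7 is drawn double on both sides.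

The step drawn here, read from left to right, is a 1,3-dipolar cycloaddition of a diazo compound to an alkyne.

Anyone planning this step wants three things from it: the place of the top of the climb, its height, and the energy of the whole step. Numbers start here. Unless something else is named, an energy here is an electronic energy at B3LYP-D3(BJ)/def2-SVP in the gas phase and a barrier is counted from the complex of the two partners. In the same way, the charges are IAO charges and the bond orders are of Wiberg's kind, in the IAO basis.

Where does the transition state lie? The transition state is reached at 30% of the stretch of the path in which the bonds change.

At that point, look at the gap between C4 and C9 and at the gap between N7 and C2, the two pairs of atoms that end up bonded. In the calculation, the point at 30% of the stretch of the path in which the bonds change has an electronic energy at B3LYP-D3(BJ)/def2-SVP in the gas phase of 19.1 kcal/mol above the complex of the two partners, with 2.23 Å for C4-C9 (bond order 0.30), 2.39 Å for N7-C2 (0.22).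

How far have the two new bonds come at the transition state? Early or late is judged here by the bond orders: on average the two forming bonds have come 25% of their way at the transition state (early under 40%, late over 60%), which makes it early; the place on the way, in per cent of the stretch, is a second measure.

How high is the climb? The calculation gives a barrier of 19.1 kcal/mol above the complex of the two partners, in electronic energy at B3LYP-D3(BJ)/def2-SVP in the gas phase. Beside it stands a barrier of 20.1 kcal/mol above the complex of the two partners, in electronic energy at ωB97M-V/def2-TZVP//B3LYP-D3(BJ)/def2-SVP in the gas phase.

Along the path, the path has a single stage.

For the close of the stretch, look again at the same two pairs, C4-C9 and N7-C2. Here the point at 99% of the stretch of the path in which the bonds change has an electronic energy at B3LYP-D3(BJ)/def2-SVP in the gas phase of 35.8 kcal/mol below the complex of the two partners, with 1.53 Å for C4-C9 (bond order 1.00), 1.56 Å for N7-C2 (0.98). From the point at 99% of that stretch the energy has 13.4 kcal/mol yet to fall to the minimum at the product end of the path. Computed over the whole path, the step has a reaction energy of -49.2 kcal/mol between the minima at the two ends of the path, in electronic energy at B3LYP-D3(BJ)/def2-SVP in the gas phase.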